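`CC(C)[C:2]#[N+:5][O-:3].Cl[C:1]#[CH:8]`

The ring in which the bonds change has five atoms, C2, N5, O3, C8 and C1, and the reaction as drawn shows how they come together: `CC(C)[C:2]#[N+:5][O-:3].Cl[C:1]#[CH:8]>>CC(C)[c:2]1[n:5][o:3][cH:8][c:1]1Cl`. The step drawn here, read from left to right, is a 1,3-dipolar cycloaddition of a nitrile oxide to an alkyne. Two bonds form, C2-C1 and O3-C8, and they join the ends of the three-atom unit C2, N5, O3 to the two carbons of the alkyne. The isopropyl group stays on C2 and the chlorine on C1, while C8 keeps its hydrogen. The product is a five-membered ring with oxygen and nitrogen as neighbours. Between the two ends lies one saddle point, and its height is the subject of this discussion. How high is it? Is that height one number, or does it depend on the kind of energy in which it is quoted?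

Unless something else is named, barriers are counted from the separated molecules and given in electronic energy, in the gas phase, at ωB97M-V/def2-TZVP//B3LYP-D3(BJ)/def2-SVP. With that convention, the calculation gives a 15.0 kcal/mol barrier above the separated molecules, in electronic energy at ωB97M-V/def2-TZVP//B3LYP-D3(BJ)/def2-SVP in the gas phase. Zero-point energy is the next term to enter. Once it is included, the saddle point carries a 15.6 kcal/mol barrier above the separated molecules, in electronic energy with zero-point energy at ωB97M-V/def2-TZVP//B3LYP-D3(BJ)/def2-SVP in the gas phase. Going from electronic energy to electronic energy with zero-point energy at B3LYP-D3(BJ)/def2-SVP in the gas phase moves the barrier, counted from the separated molecules, by 0.6 kcal/mol: the two values count as about the same. Enthalpy is the next kind of energy. Here the step has a 15.0 kcal/mol barrier above the separated molecules, in enthalpy at ωB97M-V/def2-TZVP//B3LYP-D3(BJ)/def2-SVP in the gas phase. Going from electronic energy to enthalpy at B3LYP-D3(BJ)/def2-SVP in the gas phase moves the barrier, counted from the separated molecules, by 0.0 kcal/mol: the two values count as about the same.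

Free energy comes next, and the harmonic treatment gives a 26.8 kcal/mol barrier above the separated molecules, in free energy (harmonic, 1 atm) at ωB97M-V/def2-TZVP//B3LYP-D3(BJ)/def2-SVP in the gas phase. Going from electronic energy to free energy (harmonic, 1 atm) at B3LYP-D3(BJ)/def2-SVP in the gas phase raises the barrier, counted from the separated molecules, by 11.8 kcal/mol. What of the soft vibrations? The treatment of low modes after Grimme gives each vibration an entropy between that of a harmonic oscillator and that of a free rotor, the closer to the rotor the softer the vibration, while zero-point energy and enthalpy stay harmonic. With that treatment the step shows a 27.0 kcal/mol barrier above the separated molecules, in free energy (low modes after Grimme, 1 atm) at ωB97M-V/def2-TZVP//B3LYP-D3(BJ)/def2-SVP in the gas phase. Going from electronic energy to free energy (low modes after Grimme, 1 atm) at B3LYP-D3(BJ)/def2-SVP in the gas phase raises the barrier, counted from the separated molecules, by 12.0 kcal/mol.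

One choice remains, the standard state. Taken at the molar standard state, the harmonic treatment gives a 24.9 kcal/mol barrier above the separated molecules, in free energy (harmonic, 1 M) at ωB97M-V/def2-TZVP//B3LYP-D3(BJ)/def2-SVP in the gas phase. Going from electronic energy to free energy (harmonic, 1 M) at B3LYP-D3(BJ)/def2-SVP in the gas phase raises the barrier, counted from the separated molecules, by 9.9 kcal/mol. The treatment of low modes in the same standard state gives a 25.1 kcal/mol barrier above the separated molecules, in free energy (low modes after Grimme, 1 M) at ωB97M-V/def2-TZVP//B3LYP-D3(BJ)/def2-SVP in the gas phase. Going from electronic energy to free energy (low modes after Grimme, 1 M) at B3LYP-D3(BJ)/def2-SVP in the gas phase raises the barrier, counted from the separated molecules, by 10.1 kcal/mol.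

Where does the step lead? The step has a reaction energy of -83.0 kcal/mol between the minima at the two ends of the path, in electronic energy at ωB97M-V/def2-TZVP//B3LYP-D3(BJ)/def2-SVP in the gas phase. The same step has a reaction energy of -79.3 kcal/mol between the minima at the two ends of the path, in electronic energy at B3LYP-D3(BJ)/def2-SVP in the gas phase.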